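`Clc1ccc([C:7](=[O:8])[SiH3:9])cc1`

Each reactant carries three groups at C7 that can be read directly from the drawing: the oxygen O8 joined by a double bond, a silyl group attached through Si9, and an aryl ring. The 4-chlorophenyl member is drawn as `Clc1ccc([C:7](=[O:8])[SiH3:9])cc1>>Clc1ccc([C:7][O:8][SiH3:9])cc1`. The 3-nitrophenyl member is drawn as `O=[N+]([O-])c1cccc([C:7](=[O:8])[SiH3:9])c1>>O=[N+]([O-])c1cccc([C:7][O:8][SiH3:9])c1`. In both, Si9-O8 forms and Si9-C7 breaks, and the silicon passes from carbon to oxygen. The one change between the two lies in the ring on C7, an atom that loses a bond in this step. The chlorine stands para to the ring carbon that bears C7, and the nitro group stands meta to that carbon. Both substituents sit further off, on the ring and away from the reacting atoms.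

From the structures the forecaster reasoned that the departing silicon would leave its bonding electrons largely on C7. It reasoned that a ring pulling density away should ease this negative character and bring the barrier down. The forecaster judged the meta nitro group a very strong inductive acceptor. It judged the para chlorine a weaker acceptor whose lone pairs should give some density back. The forecaster concluded that the 3-nitrophenyl ring should give the lower barrier, and it judged the gap to be a real one.

Barriers are counted from the reactant at its lowest located minimum; unless something else is named they are given in electronic energy, in the gas phase, at ωB97M-V/def2-TZVP//B3LYP-D3(BJ)/def2-SVP. The blind forecast that the 3-nitrophenyl member would have the lower barrier does not hold: the barrier in electronic energy above the reactant at its lowest located minimum at ωB97M-V/def2-TZVP//B3LYP-D3(BJ)/def2-SVP in the gas phase for the 4-chlorophenyl member, 28.2 kcal/mol, is lower than that for the 3-nitrophenyl member, 29.4 kcal/mol. For the size of the gap, the blind forecast of 1.5 kcal/mol for the gap by which the 3-nitrophenyl member would lie below the other, both barriers taken in electronic energy above the reactant at its lowest located minimum at ωB97M-V/def2-TZVP//B3LYP-D3(BJ)/def2-SVP in the gas phase, came out 2.7 kcal/mol too large. From the 3-nitrophenyl member to the 4-chlorophenyl member, the barrier in electronic energy above the reactant at its lowest located minimum at ωB97M-V/def2-TZVP//B3LYP-D3(BJ)/def2-SVP in the gas phase of the 4-chlorophenyl member lies 1.2 kcal/mol below that of the 3-nitrophenyl member.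

Attention now passes to the two transition states. The changed ring stands on C7. The bond to take up next is Si9-C7, then Si9-O8, with the evenness of the two changes as a third question. By bond order is meant the Wiberg bond order in the IAO basis, at B3LYP-D3(BJ)/def2-SVP. On these questions, the two members are about the same in the mean share of their change in bond order that the two forming and breaking bonds have made, the share of its change in bond order that Si9-O8 has made, the share of its change in bond order that Si9-C7 has made and the synchronicity, all at the transition state. For the place of the saddle point along the path, the transition state is central in both members.

Each path ends at a structure in which Si9 sits on O8 and C7 keeps the ring and O8 as its two neighbours: `[SiH3]O[C]c1ccc(Cl)cc1` for the 4-chlorophenyl member and `O=[N+]([O-])c1cccc([C]O[SiH3])c1` for the 3-nitrophenyl member. For the energy of the whole step, the reaction energy in electronic energy between the separate, relaxed molecules of the two sides at ωB97M-V/def2-TZVP//B3LYP-D3(BJ)/def2-SVP in the gas phase for the 3-nitrophenyl member, 26.4 kcal/mol, and that for the 4-chlorophenyl member, 25.9 kcal/mol, are about the same. One further comparison of barriers remains: the barrier in electronic energy above the reactant at its lowest located minimum at B3LYP-D3(BJ)/def2-SVP in the gas phase for the 4-chlorophenyl member, 34.9 kcal/mol, is lower than that for the 3-nitrophenyl member, 36.3 kcal/mol.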